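The forecaster's first thought was that this step should be a skeletal rearrangement done in a single move. The structures are `C/[C:5](N)=[CH:3]\C[C:2](=O)[CH:6](C)C` on one side and `C[C:5](N)([CH:3]1C[C:2]1=O)[CH:6](C)C` on the other. As drawn, C2-C3 forms and makes a three-membered ring out of C2, C3 and the methylene carbon between them. C6-C2 breaks, and C6-C5 forms, so the isopropyl carbon leaves the carbonyl carbon and ends up on the carbon that bears the amino group. C5-C3 drops to a single bond.

How would such a move look at its highest point? The forecaster pictured the migrating C6 as bridged between C2 and C5. It reasoned that the reactant should be at ease, with its amino group next to a double bond and an open-chain ketone. The forecaster judged that the product should be costly, since it carries a small ring with a carbonyl carbon in it and a fully substituted C5. The forecaster concluded that the transition state would be late, with the ring close to made and the isopropyl group already passed across.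

What lengths and what barrier did that imply? The forecaster expected the breaking C6-C2 to be stretched and the forming C6-C5 to be somewhat shorter than it, because the bridged carbon should sit between its two partners. The forecaster thought that a secondary migrating carbon and the push of the amino group would ease the price. It reasoned that the step would still be expensive, and it guessed a barrier on those grounds.

The geometry of the saddle point comes next. In the optimised structure the reacting atoms form a ring of four atoms, and the vibrational analysis finds a single imaginary frequency of 455i cm-1. The bond that gives way starts with C6-C2 measuring 1.53 Å at the reactant end of the path, and the saddle point shows C6-C2 measuring 2.18 Å at the transition state. The forecast of 2.15 Å for C6-C2 was 0.03 Å too short, which counts as a hit.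

Where does C6 stand with respect to its new partner? The same structure has C6-C5 measuring 2.57 Å, and the path ends with C6-C5 measuring 1.57 Å at the product end of the path. On this distance, the blind forecast of 2.05 Å for C6-C5 at the transition state was 0.52 Å too short.

The ring bond is the third to ask about. The calculation locates C2-C3 measuring 1.53 Å, against C2-C3 measuring 1.47 Å at the product end of the path.

How far has each bond come? In what follows, by bond order is meant the Wiberg bond order in the IAO basis, by charge the IAO charge, at B3LYP-D3(BJ)/def2-SVP. C2-C3 has made 82% of its change in bond order at the transition state, while C6-C2 has made 62% of its change in bond order. For the bond to C5, C6-C5 has made 26% of its change in bond order. On average the three forming and breaking bonds stand at 57% of their change in bond order, and the analysis assigns a synchronicity of 0.73 at the transition state. The path has a single stage. Regarding the place of the saddle point on the path, the blind forecast that the transition state would be late does not hold: the saddle point is central.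

How high is the climb? For the energies, barriers are counted from the minimum at the reactant end of the path; unless something else is named they are given in electronic energy, in the gas phase, at M06-2X/def2-TZVP//B3LYP-D3(BJ)/def2-SVP. Between its two ends the path has a 29.4 kcal/mol reaction energy in electronic energy between the minima at the two ends of the path at M06-2X/def2-TZVP//B3LYP-D3(BJ)/def2-SVP in the gas phase. Keeping the structures of the saddle point and of the minima on both sides as B3LYP-D3(BJ)/def2-SVP gave them, the barrier in electronic energy above the minimum at the reactant end of the path in the gas phase is 91.6 kcal/mol at B3LYP-D3(BJ)/def2-SVP, 97.6 kcal/mol at ωB97M-V/def2-TZVP and 95.9 kcal/mol at M06-2X/def2-TZVP. As to the height, the blind forecast of 48.0 kcal/mol for the barrier in electronic energy above the minimum at the reactant end of the path at M06-2X/def2-TZVP//B3LYP-D3(BJ)/def2-SVP in the gas phase was 47.9 kcal/mol too low.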